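`F[C:9]1=[CH:8][C@@H:2](c2ccccc2)[N:1]=[N:4][CH2:5]1>>F[C:9](/[CH:8]=[CH:2]\c1ccccc1)=[CH2:5].[N:1]#[N:4]`

`O=C[C:9]1=[CH:8][C@H:2](c2ccccc2)[N:1]=[N:4][CH2:5]1>>O=C[C:9](/[CH:8]=[CH:2]\c1ccccc1)=[CH2:5].[N:1]#[N:4]`

The two reactions drawn here belong to one class: read from left to right, each is a retro-Diels-Alder loss of dinitrogen from a 3,6-dihydropyridazine to a diene.

In both the fluoro member and the formyl member, the starting molecule is built on one ring skeleton. It is a six-membered ring, read around as N1, N4, C5, C9, C8 and C2, with a double bond between N1 and N4 and another between C8 and C9. C5 is a methylene carbon, C8 carries one hydrogen, and C2 carries one hydrogen and a phenyl group. In both reactions two bonds break, C2-N1 and C5-N4, and no bond forms between atoms that were previously unconnected. N1 and N4 leave the ring as dinitrogen. N1-N4 rises to a triple bond, C2-C8 rises to a double bond, C9-C5 rises to a double bond, and C8-C9 drops to a single bond. The one group that is changed sits on C9: a fluorine atom in the fluoro member, a formyl group in the formyl member. C9 is bonded to C5, which places the group next to an atom of a breaking bond, while C8 lies between C9 and C2. C9 itself has no breaking bond. Besides dinitrogen, each reaction gives an open-chain diene running from the methylene end at C5 through C9 and C8 to C2, with the changed group on C9 and the phenyl group on C2.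

A gap is called only where it is larger than 1.0 kcal/mol; the barriers are told in electronic energy, in the gas phase; the zero of both barriers is the reactant at its lowest located minimum; both levels are asked on one set of geometries, optimised at B3LYP-D3(BJ)/def2-SVP.

At B3LYP-D3(BJ)/def2-SVP, the fluoro member has a barrier of 9.1 kcal/mol and the formyl member one of 7.0 kcal/mol, a gap of 2.1 kcal/mol with the formyl member as the lower.

At B3LYP-D3(BJ)/def2-TZVP one finds a barrier of 7.6 kcal/mol for the fluoro member and of 6.0 kcal/mol for the formyl member: the two lie 1.6 kcal/mol apart, and the formyl member has the lower barrier.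

The fluoro member's barrier moves by -1.5 kcal/mol from B3LYP-D3(BJ)/def2-SVP to B3LYP-D3(BJ)/def2-TZVP, the formyl member's by -1.0 kcal/mol; the gap, the formyl member's barrier less the fluoro member's, goes from -2.1 kcal/mol to -1.6 kcal/mol: a move of 0.5 kcal/mol.

With 315 pairs of 253 reactions of this class counted, a barrier's move has a median size of 1.6 kcal/mol, a gap's move one of 0.3 kcal/mol, and eight of ten gaps move by no more than 0.7 kcal/mol; where the gap is called at B3LYP-D3(BJ)/def2-SVP, in 144 pairs, the order holds at B3LYP-D3(BJ)/def2-TZVP in 123, turns in none and is too close to call in 21; this pair is among those counted.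

For a further pair of this class, take the gap at B3LYP-D3(BJ)/def2-SVP as the estimate of the gap at B3LYP-D3(BJ)/def2-TZVP, usually to within 0.7 kcal/mol; a single barrier is another matter: its median move, 1.6 kcal/mol, is at least twice the gap's, 0.3 kcal/mol; how true either level is lies outside these numbers.

For this pair the gap's move is 0.5 kcal/mol: within the 0.7 kcal/mol of eight in ten; the pair's order holds: the formyl member has the lower barrier at B3LYP-D3(BJ)/def2-SVP and at B3LYP-D3(BJ)/def2-TZVP.

How often such an estimate holds was counted on some computed cases of the class; for further cases it may hold less often.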